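Which bonds have to be made and which broken, named by their atom labels? Take the reaction as drawn: `COc1ccc([C:8]#[N+:4][CH2-:3])cc1.C[CH:6]=[CH2:1]>>COc1ccc([C:8]2=[N:4][CH2:3][CH2:1][C@@H:6]2C)cc1`. The step drawn here, read from left to right, is a 1,3-dipolar cycloaddition of a nitrile ylide to an alkene.

C8-C6 and C3-C1 are the two bonds that form, and none breaks. C6-C1 drops to a single bond. What do you have on the left of the arrow? That molecule is the nitrile ylide. Its reacting part is a row of three atoms, C8, N4 and C3. C8 is joined to N4 by a triple bond, N4 carries the formal plus charge, and C3 is a methylene end with the formal minus charge. C8 also bears a benzene ring, and that ring has a methoxy group at the para position. And the partner? It is propene, with a double bond between C6 and C1. C6 bears a methyl group and one hydrogen, while C1 is a methylene end with two hydrogens.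

Which end of the ylide links to which end of the alkene? As drawn, C8, the carbon with the aryl ring, bonds to C6, the carbon with the methyl group. C3 bonds to C1, which joins the two methylene ends to each other.

What is new in the product? It holds a five-membered ring of four carbons and one nitrogen, and it carries no formal charges. C8 keeps its aryl ring and now has a double bond to N4. C6 is a new stereocentre, drawn as one configuration, with its methyl group and hydrogen. The methoxy group stands untouched.

B3LYP-D3(BJ)/def2-SVP for energies, geometries and harmonic frequencies alike, ideal gases at 298.15 K and 1 atm each; in this class two molecules meet at the saddle point, and barriers count from the separated molecules. From electronic to Gibbs free energy a barrier adds three changes: zero-point energy, thermal enthalpy, and entropy times minus the temperature. This reaction's barrier: 4.3 kcal/mol in electronic energy, 17.4 kcal/mol in free energy; the correction is +13.1 kcal/mol. Two molecules become one unit at the saddle point, so free motion turns into vibration: the entropy term alone comes to +12.4 kcal/mol. In the 104 reactions counted for this class the median correction is +13.2 kcal/mol, four in five from +12.6 kcal/mol to +13.8 kcal/mol; here it lies inside that range. What to try on a further reaction of the class: add 13.2 kcal/mol, allow a margin of 0.6 kcal/mol; at least four cases in five stayed inside that. 4.3 kcal/mol plus 13.2 kcal/mol makes 17.5 kcal/mol; computed: 17.4 kcal/mol; the gap, 0.1 kcal/mol, lies inside the margin.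

How often such an estimate holds was counted on some computed cases of the class; for further cases it may hold less often.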